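`CC(=O)[N:7]1[CH2:4][CH:8]=[C:5]1c1ccccc1`

What does it take to open the four-membered ring at N7-C4, and how far has that bond stretched at the saddle point?

The step as drawn is `CC(=O)[N:7]1[CH2:4][CH:8]=[C:5]1c1ccccc1>>CC(=O)/[N:7]=[C:5](\c1ccccc1)[CH:8]=[CH2:4]`. The step drawn here, read from left to right, is a ring opening of N-acyl-2-azetines to N-acyl-1-azadienes.

On the left side, the ring holds N7, C4, C8 and C5. The acetyl group sits on N7, the phenyl group sits on C5, C4 is a methylene carbon, and C8 carries one hydrogen. The double bond of the ring joins C5 and C8. On the right side the ring is gone: the atoms form an open chain running from N7 through C5 and C8 to the methylene end at C4, and the acetyl and phenyl groups stay where they were. Comparing the two sides, N7-C4 breaks. N7-C5 rises to a double bond, C8-C4 rises to a double bond, and C5-C8 drops to a single bond.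

Several questions follow from this. Do these changes run through in one go, or does the path pause on the way? How long is N7-C4 at the saddle point? Where does that point lie between the two ends? Does N7 take up charge from the breaking bond? How high is the barrier, and where does the step end?

Along the path the bonds change in one stage. The optimised structures show N7-C4 measuring 1.49 Å at the reactant end of the path and N7-C4 measuring 2.02 Å at the transition state. The bond orders are of Wiberg's kind, in the IAO basis and the charges are IAO charges, at B3LYP-D3(BJ)/def2-SVP. N7-C4 has covered 45% of the way to its product bond order at the transition state, with a bond order of 0.57 for N7-C4. Around the ring, the saddle point shows a bond order of 1.37 for N7-C5, a bond order of 1.35 for C8-C4 and a bond order of 1.44 for C5-C8. The saddle point is central.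

Turning to the two ends of the breaking bond, the calculation has N7 with a charge of -0.19 e at the reactant end of the path and N7 with a charge of -0.25 e at the transition state. The methylene end shows C4 with a charge of -0.12 e at the reactant end of the path and C4 with a charge of -0.12 e at the transition state.

Now the energy. Energies are given in electronic energy at ωB97M-V/def2-TZVP//B3LYP-D3(BJ)/def2-SVP in the gas phase and a barrier is counted from the minimum at the reactant end of the path, unless something else is named. The climb to the saddle point comes out as a barrier of 39.3 kcal/mol at ωB97M-V/def2-TZVP//B3LYP-D3(BJ)/def2-SVP in the gas phase, in electronic energy, above the minimum at the reactant end of the path. For the whole step, from `CC(=O)N1CC=C1c1ccccc1` to `C=C/C(=N/C(C)=O)c1ccccc1`, the calculation gives a -8.0 kcal/mol reaction energy at ωB97M-V/def2-TZVP//B3LYP-D3(BJ)/def2-SVP in the gas phase, in electronic energy, between the minima at the two ends of the path.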